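`CC(C)O[C@H:9]1[CH:7]=[C:5](C)[O:1]1`

Start with what the drawing can vouch for, and with nothing else. The reactant holds a ring of four atoms. An isopropoxy group sits on C9, which also carries one hydrogen. A methyl group sits on C5. C7 carries one hydrogen and stands between the two, double-bonded to C5 and single-bonded to C9. O1 links C5 to C9. The whole change as drawn is `CC(C)O[C@H:9]1[CH:7]=[C:5](C)[O:1]1>>CC(C)O/[CH:9]=[CH:7]/[C:5](C)=[O:1]`. On the right of the arrow the ring is gone: the isopropoxy group is still on C9, the methyl group is still on C5, and O1 stands on C5 alone. As drawn, from left to right, this step is a four-electron ring opening of a 2H-oxete.

Count the changes, then, and trust only the count. O1-C9 breaks. O1-C5 rises to a double bond. C7-C9 rises to a double bond. C5-C7 drops to a single bond. Every bond of the ring is on that list. The drawing stops there: it holds no energy and no length. Those have to come from the calculation, and its terms have to be plain. The level is B3LYP-D3(BJ)/def2-SVP in the gas phase and the energies are given in electronic energy, unless something else is named; a barrier is counted from the minimum at the reactant end of the path. By bond order is meant the Wiberg bond order in the IAO basis.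

Begin with the bond that is lost. What length does O1-C9 have partway up, and at what energy? At 27% of the stretch of the path in which the bonds change the electronic energy at B3LYP-D3(BJ)/def2-SVP in the gas phase is 7.0 kcal/mol above the minimum at the reactant end of the path, with O1-C9 at 1.77 Å (bond order 0.64).

Now the saddle point itself. Where does the transition state lie? The transition state lies at 54% of the stretch of the path in which the bonds change. Judged by how far the bond changes have come, the transition state is central. And the bond that is lost, where is its midpoint? O1-C9 is half changed at 50% of the stretch of the path in which the bonds change. How many stages does the path have? Along the path the bonds change in one stage.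

What does the saddle point cost? The path carries a barrier in electronic energy above the minimum at the reactant end of the path at B3LYP-D3(BJ)/def2-SVP in the gas phase that comes to 10.0 kcal/mol. Right beside it stands a barrier in electronic energy above the minimum at the reactant end of the path at ωB97M-V/def2-TZVP//B3LYP-D3(BJ)/def2-SVP in the gas phase that comes to 12.6 kcal/mol.

What is left of O1-C9 beyond the saddle point? At 75% of the stretch of the path in which the bonds change the electronic energy at B3LYP-D3(BJ)/def2-SVP in the gas phase is 7.5 kcal/mol above the minimum at the reactant end of the path, with O1-C9 at 2.18 Å (bond order 0.22). At 75% of that stretch the path is not yet at its end: the energy there lies 36.5 kcal/mol above the minimum at the product end of the path. The step comes with a -29.0 kcal/mol reaction energy in electronic energy between the minima at the two ends of the path at B3LYP-D3(BJ)/def2-SVP in the gas phase.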